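Start with the two partners as drawn, `C1CC[S:2]C1` and `CC[C@H](C)[CH2:1][Cl:9]`. The sulfide is a five-membered ring of one sulfur and four carbons. S2 sits in that ring between two methylene groups and carries no charge on the left. C1 is a methylene carbon that bears Cl9. Its other neighbour is a branched carbon with a methyl group, an ethyl group and one hydrogen, and that carbon is a stereocentre.

The whole step reads `C1CC[S:2]C1.CC[C@H](C)[CH2:1][Cl:9]>>CC[C@H](C)[CH2:1][S+:2]1CCCC1.[Cl-:9]`. The new bond S2-C1 forms and C1-Cl9 breaks. The ring stays whole, the branched side chain comes across unchanged, S2 ends with a positive charge, and chloride leaves as an anion.

The step drawn here, read from left to right, is a bimolecular alkylation of a sulfide by an alkyl halide to a sulfonium salt.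

From these structures the forecaster expected C1, a primary carbon, to be open to attack from the back. It reasoned that the branching next to C1 would stand in the path of the incoming sulfur and raise the barrier somewhat. It also thought that the ring would tie back the carbons beside S2 and let the sulfide attack readily. For the end of the step, the forecaster reasoned that making two ions from two neutral molecules would cost energy even in the medium. It expected that cost to be kept in check by a strong new carbon-sulfur bond and by well solvated ions.

Now the height of the step. For the energies, the level is ωB97M-V/def2-TZVP//B3LYP-D3(BJ)/ma-def2-SVP (with p functions on hydrogen) in a conductor-like polarizable continuum model of acetonitrile and the energies are given in electronic energy, unless something else is named; a barrier is counted from the separated molecules; the geometries were optimised in that medium too. The calculation gives a 22.2 kcal/mol barrier in electronic energy above the separated molecules at ωB97M-V/def2-TZVP//B3LYP-D3(BJ)/ma-def2-SVP (with p functions on hydrogen) in a conductor-like polarizable continuum model of acetonitrile.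

The blind forecast of 26.0 kcal/mol for the barrier in electronic energy above the separated molecules at ωB97M-V/def2-TZVP//B3LYP-D3(BJ)/ma-def2-SVP (with p functions on hydrogen) in a conductor-like polarizable continuum model of acetonitrile came out 3.8 kcal/mol too high.

Zero-point energy is the vibrational energy that a molecule keeps even at absolute zero. With that term included, the saddle point stands at a 21.9 kcal/mol barrier in electronic energy with zero-point energy above the separated molecules at ωB97M-V/def2-TZVP//B3LYP-D3(BJ)/ma-def2-SVP (with p functions on hydrogen) in a conductor-like polarizable continuum model of acetonitrile. Enthalpy comes next, with a 22.3 kcal/mol barrier in enthalpy above the separated molecules at ωB97M-V/def2-TZVP//B3LYP-D3(BJ)/ma-def2-SVP (with p functions on hydrogen) in a conductor-like polarizable continuum model of acetonitrile.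

Free energy is the figure a synthetic chemist tends to reach for, and here it is a 32.2 kcal/mol barrier in free energy (harmonic, 1 atm) above the separated molecules at ωB97M-V/def2-TZVP//B3LYP-D3(BJ)/ma-def2-SVP (with p functions on hydrogen) in a conductor-like polarizable continuum model of acetonitrile. Handling the low modes in another way leads to a 33.8 kcal/mol barrier in free energy (low modes after Grimme, 1 atm) above the separated molecules at ωB97M-V/def2-TZVP//B3LYP-D3(BJ)/ma-def2-SVP (with p functions on hydrogen) in a conductor-like polarizable continuum model of acetonitrile. The standard state is the remaining choice, and with it the harmonic treatment comes to a 30.3 kcal/mol barrier in free energy (harmonic, 1 M) above the separated molecules at ωB97M-V/def2-TZVP//B3LYP-D3(BJ)/ma-def2-SVP (with p functions on hydrogen) in a conductor-like polarizable continuum model of acetonitrile. The same choice with the other handling of the low modes comes to a 31.9 kcal/mol barrier in free energy (low modes after Grimme, 1 M) above the separated molecules at ωB97M-V/def2-TZVP//B3LYP-D3(BJ)/ma-def2-SVP (with p functions on hydrogen) in a conductor-like polarizable continuum model of acetonitrile.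

The method can be changed while the structures stay put. With the saddle point and the minima on both sides kept as optimised at B3LYP-D3(BJ)/ma-def2-SVP (with p functions on hydrogen), the barrier in electronic energy above the separated molecules in a conductor-like polarizable continuum model of acetonitrile comes to 13.0 kcal/mol at B3LYP-D3(BJ)/ma-def2-SVP (with p functions on hydrogen), 15.6 kcal/mol at B3LYP-D3(BJ)/def2-TZVP, 23.4 kcal/mol at M06-2X/def2-TZVP, 22.3 kcal/mol at ωB97X-D/def2-TZVP and 22.2 kcal/mol at ωB97M-V/def2-TZVP.

The medium is the last thing to vary. Going from the gas phase to a conductor-like polarizable continuum model of dichloromethane at B3LYP-D3(BJ)/ma-def2-SVP (with p functions on hydrogen), both on the geometries optimised in a conductor-like polarizable continuum model of acetonitrile, in electronic energy, lowers the barrier, counted from the separated molecules, by 9.2 kcal/mol. Next on the list, going from the gas phase to a conductor-like polarizable continuum model of acetonitrile at B3LYP-D3(BJ)/ma-def2-SVP (with p functions on hydrogen), both on the geometries optimised in a conductor-like polarizable continuum model of acetonitrile, in electronic energy, lowers the barrier, counted from the separated molecules, by 10.4 kcal/mol. The third case is this: going from the gas phase to a conductor-like polarizable continuum model of water at B3LYP-D3(BJ)/ma-def2-SVP (with p functions on hydrogen), both on the geometries optimised in a conductor-like polarizable continuum model of acetonitrile, in electronic energy, lowers the barrier, counted from the separated molecules, by 10.6 kcal/mol.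

Where does the step lead? The path ends with a -4.4 kcal/mol reaction energy in electronic energy between the minima at the two ends of the path at ωB97M-V/def2-TZVP//B3LYP-D3(BJ)/ma-def2-SVP (with p functions on hydrogen) in a conductor-like polarizable continuum model of acetonitrile. The same path shows a -8.1 kcal/mol reaction energy in electronic energy between the minima at the two ends of the path at B3LYP-D3(BJ)/ma-def2-SVP (with p functions on hydrogen) in a conductor-like polarizable continuum model of acetonitrile. The two sides have a -1.4 kcal/mol reaction energy in electronic energy between the separate, relaxed molecules of the two sides at ωB97M-V/def2-TZVP//B3LYP-D3(BJ)/ma-def2-SVP (with p functions on hydrogen) in a conductor-like polarizable continuum model of acetonitrile.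

The blind forecast of 4.0 kcal/mol for the reaction energy in electronic energy between the separate, relaxed molecules of the two sides at ωB97M-V/def2-TZVP//B3LYP-D3(BJ)/ma-def2-SVP (with p functions on hydrogen) in a conductor-like polarizable continuum model of acetonitrile came out 5.4 kcal/mol too high.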